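On seeing `[cH:4]1[cH:2]ccn[c:3]1OCc1c2ncn(c2ncn1)[C@@H]1O[C@@H]([C@H]([C@H]1O)O)CO.F[C:1](F)F>>c12ncnc(CO[C:3]3N=CC=[CH:2][C@@H:4]3[C:1](F)(F)F)c2ncn1[C@H]1[C@@H]([C@H](O)[C@H](O1)CO)O`, the forecaster thought first of a strongly electrophilic radical attacking a ring. The change drawn is an attack of a small carbon radical on a ring carbon of a six-membered aromatic ring. What can be read from the drawing alone? The radical carbon C1 carries three fluorines. Its new bond goes to C4, a ring carbon that stands beside C3. C3 carries the oxygen of the side chain and is bonded to the ring nitrogen. In the product C4 is a tetrahedral carbon bearing the trifluoromethyl group, and the one bond drawn as new is C4-C1.

What should fix the height of the climb? The forecaster reasoned that this radical would form a fairly strong bond to carbon. It expected the addition to release energy, even at the cost of the ring's aromatic character. The ring nitrogen should slightly slow the attack, while the oxygen on C3 should donate into C4. The forecaster judged that C4 would be well matched to the electrophilic radical. Polar charge transfer from the ring should ease the attack further. The forecaster concluded that the transition state should be early. It pictured the C4-C1 distance there as long, far from its final length.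

What has to be known now is the height of the barrier, and that needs its terms: barriers count from the separate molecules, in gas-phase electronic energy. The source of the geometries and energies is OrbMol v2, which is a neural network potential. How high, then? The step faces a 3.2 kcal/mol barrier. The blind forecast of 3.0 kcal/mol for the barrier lay 0.2 kcal/mol too low. The path started from a single initial conformer.

What does the balance of the whole step look like? The calculation reports a reaction energy of -26.1 kcal/mol between the separated, relaxed molecules of the two sides.

Next comes the ring itself. Which bonds at C4 are in question, and how long are they? The two to check are the ring bonds, and the computation shows C3-C4 measuring 1.40 Å at the reactant end of the path and C4-C2 at 1.37 Å at the start of the path. Beside these stand C3-C4 at 1.42 Å in the transition structure and C4-C2 at 1.40 Å in the transition structure. Then come C3-C4 at 1.51 Å in the path's last minimum and C4-C2 at 1.50 Å at the end of the path.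

The new bond is the one left to ask about. How long is it in each structure? The optimised geometries have C4-C1 measuring 1.54 Å in the path's last minimum and C4-C1 at 2.22 Å in the transition structure. The forecast of 2.35 Å for C4-C1 came out 0.13 Å too long. The potential imitates ωB97M-V with def2-TZVPD. A fit to DFT on steps of this kind raised the energy of the separated reactants by four tenths of a kcal/mol.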